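`FC(F)(F)C[C@:9]1([F:8])[N:1]=[N:4]1`

Two bonds have to break, C9-N1 and C9-N4, and none is drawn as forming: `FC(F)(F)C[C@:9]1([F:8])[N:1]=[N:4]1>>FC(F)(F)C[C:9][F:8].[N:1]#[N:4]`. The reactant `FC(F)(F)C[C:9]1([F:8])[N:1]=[N:4]1` contains a three-membered ring. Its atoms are C9, N1 and N4, with a double bond between the two nitrogens and a single bond from each nitrogen to C9. Besides these two bonds, C9 carries F8 and a methylene carbon, and that methylene carbon carries the trifluoromethyl group. Neither the methylene carbon nor the trifluoromethyl group has a bond drawn as changing, and no atom bears a formal charge on either side. One molecule on the left gives two on the right. Both breaking bonds meet at C9, so the nitrogen pair departs from one carbon, while N1 and N4 stay bonded to each other on both sides of the arrow. The nitrogen pair leaves as `[N:1]#[N:4]`, in which N1-N4 rises to a triple bond. The other fragment is `[F:8][C:9]CC(F)(F)F`, where C9 keeps two neighbours, F8 and the methylene carbon, and has two bonds in place of four. The step drawn here, read from left to right, is a loss of dinitrogen from a diazirine to a carbene.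

What the drawing leaves open is the energy cost and the place of the transition state along the path. To give these a measure, energies are given in electronic energy at B3LYP-D3(BJ)/def2-SVP in the gas phase and a barrier is counted from the minimum at the reactant end of the path, unless something else is named. For the bonds themselves, the charges are IAO charges and the bond orders are of Wiberg's kind, in the IAO basis. The path has a single stage. Look at C9-N1 and C9-N4, the two bonds that hold C9 to the nitrogens: once 4% of the stretch of the path in which the bonds change lies behind, the electronic energy at B3LYP-D3(BJ)/def2-SVP in the gas phase has come to 18.8 kcal/mol above the minimum at the reactant end of the path; C9-N1 measures 1.50 Å (bond order 0.95), C9-N4 measures 1.63 Å (0.87). Where along this stretch does the transition state lie? The transition state is reached at 34% of the stretch of the path in which the bonds change. How high does the energy stand at that saddle point? The calculation gives a barrier of 36.8 kcal/mol above the minimum at the reactant end of the path, in electronic energy at B3LYP-D3(BJ)/def2-SVP in the gas phase. Beside it stands a barrier of 37.4 kcal/mol above the minimum at the reactant end of the path, in electronic energy at ωB97M-V/def2-TZVP//B3LYP-D3(BJ)/def2-SVP in the gas phase. How far have the two breaking bonds come in their change of bond order at that point? The two breaking bonds have made 37% of their change in bond order at the transition state, on average: by that measure (under 40% early, over 60% late) it is early; where it lies on the way, in per cent of the stretch, is another measure. C9-N1 and C9-N4 are again the bonds to look at on the other side of the transition state: once 49% of the stretch of the path in which the bonds change lies behind, the electronic energy at B3LYP-D3(BJ)/def2-SVP in the gas phase has come to 33.6 kcal/mol above the minimum at the reactant end of the path; C9-N1 measures 1.89 Å (bond order 0.44), C9-N4 measures 2.19 Å (0.34). From the point at 49% of that stretch the energy has 22.3 kcal/mol yet to fall to the minimum at the product end of the path. The step as drawn has a reaction energy of 11.3 kcal/mol between the minima at the two ends of the path, in electronic energy at B3LYP-D3(BJ)/def2-SVP in the gas phase.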